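`C/[CH:7]=[CH:1]/[CH2:2][CH2:9]/[CH:8]=[CH:5]/C(N)=O>>C[C@@H:7]([CH:1]=[CH2:2])[C@@H:5](C(N)=O)[CH:8]=[CH2:9]`

`C/[CH:7]=[CH:1]/[CH2:2][CH2:9]/[CH:8]=[CH:5]/c1ccco1>>C[C@@H:7]([CH:1]=[CH2:2])[C@@H:5](c1ccco1)[CH:8]=[CH2:9]`

Taken from left to right as drawn, the one reaction is a Cope rearrangement and so is the other.

Notes to self, starting with the shared frame: in the carbamoyl member and the 2-furyl member alike, the left-hand side is one open chain running C7, C1, C2, C9, C8, C5, with a methyl group on C7. C7-C1 and C8-C5 are its two double bonds, and C2 and C9 are the two methylene carbons between them. The right-hand side is one branched molecule: C7 and C5 are joined, and each of those carbons carries a vinyl arm, one ending in C2 and the other in C9. New on the right-hand side: C7-C5 forms as a single bond, and C1-C2 and C9-C8 each rise to a double bond. Gone from the left-hand side: C2-C9 breaks, and C7-C1 and C8-C5 each drop to a single bond. The one changed group stands on C5: a carbamoyl group in the carbamoyl member, a 2-furyl group in the 2-furyl member. On each side it sits directly on an atom whose bonds change. C5 is one end of the new bond C7-C5, and on the left-hand side C9, an end of C2-C9, lies two bonds from C5 by way of C8.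

The same structures, those optimised at B3LYP-D3(BJ)/def2-SVP, are used at both levels; what is compared throughout is the electronic reaction energy in the gas phase; lower means more negative or less positive, and a lower member is named only where the two differ by more than 1.0 kcal/mol; for both members the reaction energy is taken between the reactant and the product, each at its lowest located minimum, right-hand side less left-hand side.

At M06-2X/def2-TZVP, 3.9 kcal/mol is computed as the reaction energy of the carbamoyl member, 7.0 kcal/mol as that of the 2-furyl member; the carbamoyl member's reaction energy is the lower of the two, by 3.1 kcal/mol.

The carbamoyl member has a reaction energy of 3.6 kcal/mol at ωB97M-V/def2-TZVP, the 2-furyl member one of 5.8 kcal/mol: a difference of 2.2 kcal/mol, and the carbamoyl member lies lower.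

The difference, the 2-furyl member's reaction energy less the carbamoyl member's, is what a formal exchange would cost or give: the 2-furyl member's reaction forwards together with the carbamoyl member's backwards.

From M06-2X/def2-TZVP to ωB97M-V/def2-TZVP, -0.3 kcal/mol is the shift of the carbamoyl member's reaction energy and -1.2 kcal/mol that of the 2-furyl member's; with its sign, the difference is +3.1 kcal/mol before and +2.2 kcal/mol after the change, 0.9 kcal/mol apart.

For 247 pairs from 191 reactions of the class, this change of level shifts a reaction energy by 0.4 kcal/mol and the difference within a pair by 0.4 kcal/mol, median sizes; in eight pairs out of ten the difference changes by at most 0.7 kcal/mol; ranking is possible at M06-2X/def2-TZVP for 178 pairs: at ωB97M-V/def2-TZVP the ranking comes out the same in 159, opposite in none, too close to call in 19; that count includes this pair.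

If the pair is a new one of this class, estimate the difference at ωB97M-V/def2-TZVP by the one at M06-2X/def2-TZVP; eight times out of ten the two lie within 0.7 kcal/mol; in 159 of the 178 ranked pairs the lower member stays the same; for a single reaction energy the median shift, 0.4 kcal/mol, is not above the 0.4 kcal/mol by which a difference changes; the 0.7 kcal/mol reflects how the differences scatter, not how accurate either level is.

This pair's own difference changes by 0.9 kcal/mol between the two settings, outside the rule's 0.7 kcal/mol; the carbamoyl member stays the lower member, at M06-2X/def2-TZVP and at ωB97M-V/def2-TZVP.

How often such an estimate holds was counted on some computed cases of the class; for further cases it may hold less often.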